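`C[Si:5](C)(C)[N:7]1CC[C@@H](C(=O)C(F)(F)F)[C:3]1=[O:2]`

Three methyl groups sit on Si5, and Si5 sits on the ring nitrogen N7, which is bonded to the carbonyl carbon C3, in the reaction as drawn: `C[Si:5](C)(C)[N:7]1CC[C@@H](C(=O)C(F)(F)F)[C:3]1=[O:2]>>C[Si:5](C)(C)[O:2][C:3]1=[N:7]CC[C@H]1C(=O)C(F)(F)F`. As drawn, from left to right, this step is a 1,3-shift of a silyl group from nitrogen to oxygen.

The reactant is a five-membered lactam with a trimethylsilyl group on its nitrogen. The ring carbon bonded to C3 carries a hydrogen and a trifluoroacetyl group, a ketone carbonyl capped by a trifluoromethyl group. The two remaining ring atoms are methylene groups, and one of them is bonded to N7. In the reactant, N7 has three single bonds, to Si5, to C3 and to that methylene group, while C3 is joined to O2 by a double bond and O2 has C3 as its one partner. The chain N7, C3, O2 thus has Si5 at its nitrogen end.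

The product is an isomer of the reactant, a cyclic silyl imidate: its ring contains a carbon-nitrogen double bond, and a trimethylsilyloxy group stands on the carbon of that double bond. On the product side, Si5-O2 is a new bond and Si5-N7 is gone. N7-C3 rises to a double bond, and C3-O2 drops to a single bond. O2 now has two partners, C3 and Si5. N7 has two partners as well, C3 and the methylene group. C3 is bonded to N7, to O2 and to the ring carbon bearing the trifluoroacetyl group.

Electronic energies in the gas phase are used throughout; by reaction energy is meant the difference between the reactant and the product, each at its lowest located minimum; the geometries come from B3LYP-D3(BJ)/def2-SVP and stay the same at both levels. The reaction energy of this step is 6.3 kcal/mol at B3LYP-D3(BJ)/def2-SVP, 5.3 kcal/mol at B3LYP-D3(BJ)/def2-TZVP: the reaction energy shifts by -1.0 kcal/mol. For this class (198 counted steps), the same change of level shifts the reaction energy by -1.7 kcal/mol in the median, by -2.3 kcal/mol to -1.5 kcal/mol in eight of ten; this step, one of those counted, lies over that span. With a further step of this class in hand, take 1.7 kcal/mol off its reaction energy at B3LYP-D3(BJ)/def2-SVP to estimate the one at B3LYP-D3(BJ)/def2-TZVP, allowing 0.6 kcal/mol, that span's farthest reach from its median; the margin tells how well the one level can stand in for the other in this class, not how accurate either is. On this step: 6.3 kcal/mol less 1.7 kcal/mol gives 4.6 kcal/mol; at B3LYP-D3(BJ)/def2-TZVP the calculation gives 5.3 kcal/mol; the difference, 0.7 kcal/mol, is outside the margin.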